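Two bonds have to break in `CC(C)O[C:7]1=[CH:3][CH2:8][S:5](=O)(=O)[C@@H:1]1C>>CC(C)O/[C:7]([CH:3]=[CH2:8])=[CH:1]\C.O=[S:5]=O`: C8-S5 and C1-S5. Three further bonds change their order as drawn. C8-C3 rises to a double bond, C7-C1 rises to a double bond, and C3-C7 drops to a single bond. The reactant holds a five-membered ring of C7, C3, C8, S5 and C1, with two oxygen atoms on S5, a methyl group on C1 and an isopropoxy group on C7. Once both bonds to S5 are gone, the ring is open and S5 leaves with its two oxygen atoms as a separate molecule.

As drawn, from left to right, this step is a cheletropic loss of sulfur dioxide from a 3-sulfolene to a diene.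

The saddle point and the minima on both sides were optimised at B3LYP-D3(BJ)/def2-SVP in the gas phase, and every other level here is a single point on those structures. How high is the barrier at each of these levels? What reaction energy does each level give? By how much does each barrier differ from the one at the level of the optimisation? In what comes next, unless something else is named, an energy here is an electronic energy at B3LYP-D3(BJ)/def2-SVP in the gas phase, and a barrier is counted from the reactant at its lowest located minimum.

For the saddle point of this step, keeping the structures of the saddle point and of the minima on both sides as B3LYP-D3(BJ)/def2-SVP gave them, the barrier in electronic energy above the reactant at its lowest located minimum in the gas phase is 17.3 kcal/mol at B3LYP-D3(BJ)/def2-SVP, 21.0 kcal/mol at B3LYP/6-31G(d), 26.4 kcal/mol at M06-2X/6-311+G(d,p), 28.2 kcal/mol at M06-2X/6-31G(d), 24.3 kcal/mol at PBE0-D3(BJ)/def2-SVP and 31.6 kcal/mol at ωB97X-D/def2-TZVP.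

Now the reaction energies, in the same order of levels. The level of the optimisation comes with a reaction energy of 11.4 kcal/mol in electronic energy between the separate, relaxed molecules of the two sides at B3LYP-D3(BJ)/def2-SVP in the gas phase. The first single point supplies a reaction energy of 7.8 kcal/mol in electronic energy between the separate, relaxed molecules of the two sides at B3LYP/6-31G(d)//B3LYP-D3(BJ)/def2-SVP in the gas phase. Next in the row stands a reaction energy of 16.5 kcal/mol in electronic energy between the separate, relaxed molecules of the two sides at M06-2X/6-311+G(d,p)//B3LYP-D3(BJ)/def2-SVP in the gas phase. The third single point supplies a reaction energy of 18.4 kcal/mol in electronic energy between the separate, relaxed molecules of the two sides at M06-2X/6-31G(d)//B3LYP-D3(BJ)/def2-SVP in the gas phase. The fourth place in the row holds a reaction energy of 23.0 kcal/mol in electronic energy between the separate, relaxed molecules of the two sides at PBE0-D3(BJ)/def2-SVP//B3LYP-D3(BJ)/def2-SVP in the gas phase. The row closes with a reaction energy of 19.6 kcal/mol in electronic energy between the separate, relaxed molecules of the two sides at ωB97X-D/def2-TZVP//B3LYP-D3(BJ)/def2-SVP in the gas phase.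

The barriers can now be set one at a time against the level of the optimisation. Beginning the row again, going from B3LYP-D3(BJ)/def2-SVP to B3LYP/6-31G(d)//B3LYP-D3(BJ)/def2-SVP, in electronic energy in the gas phase, raises the barrier, counted from the reactant at its lowest located minimum, by 3.7 kcal/mol. For the second single point, going from B3LYP-D3(BJ)/def2-SVP to M06-2X/6-311+G(d,p)//B3LYP-D3(BJ)/def2-SVP, in electronic energy in the gas phase, raises the barrier, counted from the reactant at its lowest located minimum, by 9.0 kcal/mol. At the third place, going from B3LYP-D3(BJ)/def2-SVP to M06-2X/6-31G(d)//B3LYP-D3(BJ)/def2-SVP, in electronic energy in the gas phase, raises the barrier, counted from the reactant at its lowest located minimum, by 10.8 kcal/mol. At the fourth place, going from B3LYP-D3(BJ)/def2-SVP to PBE0-D3(BJ)/def2-SVP//B3LYP-D3(BJ)/def2-SVP, in electronic energy in the gas phase, raises the barrier, counted from the reactant at its lowest located minimum, by 7.0 kcal/mol. And at the end of the row, going from B3LYP-D3(BJ)/def2-SVP to ωB97X-D/def2-TZVP//B3LYP-D3(BJ)/def2-SVP, in electronic energy in the gas phase, raises the barrier, counted from the reactant at its lowest located minimum, by 14.3 kcal/mol.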